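`CC(=O)O/[CH:8]=[CH:9]/[CH:5]=[CH2:1].C/[CH:4]=[CH:6]/C#N`

As someone who would have to make these rings, I start with the bonds. Two new carbon-carbon bonds have to be made, C1-C4 and C8-C6, and nothing breaks outright. C1-C5 drops to a single bond, C9-C8 drops to a single bond, and C4-C6 drops to a single bond, while C5-C9 rises to a double bond. Those six carbons, C1, C5, C9, C8, C6 and C4, are the reacting atoms, and at the transition state of every member they form a ring of six atoms. Written out for the acetoxy member, the reaction is `CC(=O)O/[CH:8]=[CH:9]/[CH:5]=[CH2:1].C/[CH:4]=[CH:6]/C#N>>CC(=O)O[C@H:8]1[CH:9]=[CH:5][CH2:1][C@H:4](C)[C@H:6]1C#N`.

The partner stays the same throughout: `C/[CH:4]=[CH:6]/C#N`, with a methyl group on C4 and a cyano group on C6. The diene is what changes. C1 is a bare methylene end, and the other end of the diene, C8, carries the group that varies. That group therefore sits directly on a carbon that takes up a new bond. In the ring it stands next to C6 and its cyano group. The cyano member, for instance, ends as `C[C@H]1CC=C[C@H](C#N)[C@@H]1C#N`, with two cyano groups on neighbouring ring atoms.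

The atom bound to C8 sorts the five dienes. In the acetoxy member, `[CH2:1]=[CH:5]/[CH:9]=[CH:8]/OC(C)=O`, and the methoxy member, `[CH2:1]=[CH:5]/[CH:9]=[CH:8]/OC`, that atom is oxygen. Beyond the oxygen, the methoxy member has a methyl group and the acetoxy member has a carbonyl carbon that bears a methyl group. The methylthio member, `[CH2:1]=[CH:5]/[CH:9]=[CH:8]/SC`, has sulfur on C8, again with a methyl group beyond it, and it is drawn just like the methoxy member with one atom swapped. The chloro member, `[CH2:1]=[CH:5]/[CH:9]=[CH:8]/Cl`, has chlorine on C8, with nothing beyond it. The cyano member, `[CH2:1]=[CH:5]/[CH:9]=[CH:8]/C#N`, has carbon on C8, and that carbon is triple-bonded to nitrogen.

A chemist picking a diene wants some plain answers. How high is the barrier for each group? Does the energy of the whole reaction go along with it? What happens to the distances C1-C4 and C8-C6 at the transition state from one group to the next?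

A word on the numbers: what follows is electronic energy at ωB97M-V/def2-TZVP on geometries from B3LYP-D3(BJ)/def2-SVP in the gas phase wherever nothing else is named, with each barrier counted from the separated molecules. Each member's transition state is the endo one; the exo paths are not compared here. Oxygen and chlorine make a useful pair to start with, and the barrier in electronic energy above the separated molecules at ωB97M-V/def2-TZVP//B3LYP-D3(BJ)/def2-SVP in the gas phase for the chloro member, 21.6 kcal/mol, is higher than that for the acetoxy member, 18.9 kcal/mol. The other oxygen group and its sulfur twin come next: the barrier in electronic energy above the separated molecules at ωB97M-V/def2-TZVP//B3LYP-D3(BJ)/def2-SVP in the gas phase for the methoxy member, 19.9 kcal/mol, is higher than that for the methylthio member, 18.3 kcal/mol. The highest barrier in electronic energy above the separated molecules at ωB97M-V/def2-TZVP//B3LYP-D3(BJ)/def2-SVP in the gas phase in the series is 22.9 kcal/mol, for the cyano member. The calculation spreads the series over a range of 4.6 kcal/mol between the lowest and the highest value of the barrier in electronic energy above the separated molecules at ωB97M-V/def2-TZVP//B3LYP-D3(BJ)/def2-SVP in the gas phase in the series.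

Every member ends as a six-membered ring with C5-C9 as its ring double bond. The reaction energy is the next quantity to read, from the two separate starting molecules to that ring. For the oxygen-linked pair, the calculation has a reaction energy of -45.3 kcal/mol in electronic energy between the separate, relaxed molecules of the two sides at ωB97M-V/def2-TZVP//B3LYP-D3(BJ)/def2-SVP in the gas phase for the acetoxy member. Beside it stands a reaction energy of -40.0 kcal/mol in electronic energy between the separate, relaxed molecules of the two sides at ωB97M-V/def2-TZVP//B3LYP-D3(BJ)/def2-SVP in the gas phase for the methoxy member. The sulfur link comes with a reaction energy of -44.3 kcal/mol in electronic energy between the separate, relaxed molecules of the two sides at ωB97M-V/def2-TZVP//B3LYP-D3(BJ)/def2-SVP in the gas phase for the methylthio member. With chlorine on C8 there is a reaction energy of -43.2 kcal/mol in electronic energy between the separate, relaxed molecules of the two sides at ωB97M-V/def2-TZVP//B3LYP-D3(BJ)/def2-SVP in the gas phase for the chloro member. With carbon on C8 there is a reaction energy of -40.1 kcal/mol in electronic energy between the separate, relaxed molecules of the two sides at ωB97M-V/def2-TZVP//B3LYP-D3(BJ)/def2-SVP in the gas phase for the cyano member. Does the reaction energy go along with the barrier here?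

Among the five members, in six of the seven pairs that differ in both, the lower barrier in electronic energy above the separated molecules at ωB97M-V/def2-TZVP//B3LYP-D3(BJ)/def2-SVP in the gas phase goes with the lower reaction energy between the separate, relaxed molecules of the two sides, in the other one with the higher; in one further pair the barrier differs though the reaction energy does not.

The geometry of the saddle point is the next thing to read. Start with C1-C4, the new bond at the end of the diene that carries no group, three bonds away from C8. In rising order of the length of C1-C4 at the transition state: the methylthio member, 2.03 Å, and the methoxy member, 2.04 Å, about the same; the cyano member, 2.10 Å, and the acetoxy member, 2.11 Å, and the chloro member, 2.13 Å, about the same. Does this distance go along with the barrier?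

Among the five members, in every pair that differs in both, the lower barrier in electronic energy above the separated molecules at ωB97M-V/def2-TZVP//B3LYP-D3(BJ)/def2-SVP in the gas phase goes with the shorter C1-C4 distance at the transition state; in four further pairs the barrier differs though that distance does not.

Now C8-C6, the new bond on the very carbon that bears the group. The optimised structures have C8-C6 at 2.49 Å at the transition state of the methylthio member and C8-C6 at 2.47 Å at the transition state of the methoxy member. Among the other three, the calculation has C8-C6 at 2.42 Å at the transition state of the acetoxy member, C8-C6 at 2.39 Å at the transition state of the cyano member and C8-C6 at 2.37 Å at the transition state of the chloro member. And this distance, does it go along with the barrier?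

Among the five members, in every pair that differs in both, the lower barrier in electronic energy above the separated molecules at ωB97M-V/def2-TZVP//B3LYP-D3(BJ)/def2-SVP in the gas phase goes with the longer C8-C6 distance at the transition state; in three further pairs the barrier differs though that distance does not.

A second view of those two bonds comes next. Bond orders are Wiberg bond orders in the IAO basis, at B3LYP-D3(BJ)/def2-SVP. The transition state is early in all five members. Which of the two new bonds has come further? C1-C4 has covered 49% of the way to its product bond order at the transition state of the methylthio member, while C8-C6 has covered 25% of the way to its product bond order. The chlorine link gives a second case: C1-C4 has covered 43% of the way to its product bond order at the transition state of the chloro member, while C8-C6 has covered 29% of the way to its product bond order. Read bond by bond, at the transition state of the methoxy member, C1-C4 is further along than C8-C6, and at the transition state of the methylthio member, C1-C4 is further along than C8-C6.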